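Notes on this one, starting with the groups on the reacting atoms, read straight off the drawing: `CO[C:7](C)=[C:4]=O.CC(C)[CH:9]=[O:6]>>CO[C@:7]1(C)[C:4](=O)[O:6][C@H:9]1C(C)C`.

As drawn, from left to right, this step is a [2+2] cycloaddition of a ketene with a carbonyl compound to a beta-lactone.

Left side, two molecules. In the ketene, C7 is double-bonded to C4, and C4 is in turn double-bonded to an oxygen at the end of the chain. C7 is the substituted end of that chain, with a methoxy group and a methyl group on it. C4 has no substituent of its own. In the aldehyde, C9 is double-bonded to O6, and C9 carries an isopropyl group and one hydrogen. No formal charge appears on either side.

Right side, one molecule: the beta-lactone, whose ring has four members. Every atom of the two reactants is in it.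

New on the product side: C7-C9 forms, a carbon-carbon bond from the substituted ketene carbon to the aldehyde carbon. C4-O6 forms as well, joining the middle carbon of the ketene to the aldehyde oxygen. No pair of atoms bonded on the left comes apart on the right. What is gone is a second bond at two places: C7-C4 drops to a single bond, and C9-O6 drops to a single bond. Neither C7 nor C9 is a stereocentre in the reactants, and the product is drawn with a defined configuration at both.

In this class two molecules become one; geometries, harmonic frequencies and energies are all computed at B3LYP-D3(BJ)/def2-SVP in the gas phase; each reaction energy is the difference between the separate, relaxed molecules of the two sides: what the product side has, less what the reactant side has.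

The correction of this step is +4.7 kcal/mol: its reaction energy is -41.3 kcal/mol in electronic energy and -36.6 kcal/mol with zero-point energy.

The correction is a change in zero-point energy, the energy that every vibration keeps even at absolute zero: one molecule made from two has more vibrations than the two had together.

Whatever the class, over 22,029 computed steps in which two molecules become one, the largest with 28 non-hydrogen atoms, the correction has a median of +4.5 kcal/mol, and four in five lie between +3.4 kcal/mol and +5.6 kcal/mol; without a class to go by, the estimate is the electronic reaction energy plus 4.5 kcal/mol, give or take 1.1 kcal/mol. That margin comes from the classes counted, most of them cycloadditions, and holds less often outside them.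

The 383 steps counted for this class have their median correction at +4.8 kcal/mol, and four in five of the corrections lie between +4.2 kcal/mol and +5.2 kcal/mol; this step lies inside that range.

Knowing the class sharpens the estimate: add 4.8 kcal/mol to the electronic reaction energy of a further step to reach the one with zero-point energy, margin 0.6 kcal/mol (how far that range reaches from its median); such a margin covers the correction alone and says nothing of how accurate either reaction energy is.

The coarser rule, worked on this step, gives -36.8 kcal/mol where the calculation has -36.6 kcal/mol: 0.2 kcal/mol apart, inside the coarser rule's margin of 1.1 kcal/mol.

The class's rule, worked likewise: -41.3 kcal/mol plus 4.8 kcal/mol gives -36.5 kcal/mol, 0.1 kcal/mol from the computed -36.6 kcal/mol, inside the class's margin of 0.6 kcal/mol; here the class's rule comes nearer.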